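Look at the two molecules as drawn before you think of any energy. The diene `F/[CH:2]=[CH:9]/[CH:7]=[CH2:6]` carries a fluorine on C2, one end of its four-carbon chain, while the other end, C6, is a plain methylene. The alkene `COC(=O)[C:5](F)=[CH2:8]` bears both a fluorine and a methyl ester group on C5, and its partner C8 is a methylene end. What must happen to reach `COC(=O)[C@@:5]1(F)[CH2:6][CH:7]=[CH:9][C@H:2](F)[CH2:8]1`? C6-C5 forms and C2-C8 forms, two new bonds that close a ring. C7-C9 rises to a double bond. C6-C7 drops to a single bond, C9-C2 drops to a single bond, and C5-C8 drops to a single bond. At the transition state the reacting atoms make a ring of six, the shape is exo, and the diene is s-cis.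

Now you ask: how high is the barrier? And of which barrier are we speaking? One convention to begin with: energies are given in electronic energy at ωB97M-V/def2-TZVP//B3LYP-D3(BJ)/def2-SVP in the gas phase, unless something else is named, and a barrier is counted from the separated molecules. For this saddle point the calculation finds a barrier in electronic energy above the separated molecules at ωB97M-V/def2-TZVP//B3LYP-D3(BJ)/def2-SVP in the gas phase that comes to 18.7 kcal/mol.

Walk with me through the kinds of energy. With the vibrations in their ground state you get a barrier in electronic energy with zero-point energy above the separated molecules at ωB97M-V/def2-TZVP//B3LYP-D3(BJ)/def2-SVP in the gas phase that comes to 20.2 kcal/mol. The thermal terms come next, and the result is a barrier in enthalpy above the separated molecules at ωB97M-V/def2-TZVP//B3LYP-D3(BJ)/def2-SVP in the gas phase that comes to 19.4 kcal/mol. What does the free energy do? As computed, going from electronic energy to free energy (harmonic, 1 atm) at B3LYP-D3(BJ)/def2-SVP in the gas phase raises the barrier, counted from the separated molecules, by 14.7 kcal/mol. At the level of our convention the same saddle point has a barrier in free energy (harmonic, 1 atm) above the separated molecules at ωB97M-V/def2-TZVP//B3LYP-D3(BJ)/def2-SVP in the gas phase that comes to 33.5 kcal/mol. Treat the low modes the other way and you read a barrier in free energy (low modes after Grimme, 1 atm) above the separated molecules at ωB97M-V/def2-TZVP//B3LYP-D3(BJ)/def2-SVP in the gas phase that comes to 34.0 kcal/mol.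

Then the standard state. The standard state of a free energy for dissolved species is an agreed reference concentration, one mole per litre, in place of the reference pressure used for a gas. Change to it and you arrive at a barrier in free energy (low modes after Grimme, 1 M) above the separated molecules at ωB97M-V/def2-TZVP//B3LYP-D3(BJ)/def2-SVP in the gas phase that comes to 32.1 kcal/mol.

One question is left: from where do you count? The two partners can meet in a complex on the way to the saddle point, and that complex is a zero of its own. Counting from it, the optimised structures yield a barrier in electronic energy above the complex of the two partners at ωB97M-V/def2-TZVP//B3LYP-D3(BJ)/def2-SVP in the gas phase that comes to 20.2 kcal/mol. In free energy that zero leads to a barrier in free energy (low modes after Grimme, 1 atm) above the complex of the two partners at ωB97M-V/def2-TZVP//B3LYP-D3(BJ)/def2-SVP in the gas phase that comes to 23.1 kcal/mol. How wide is the gap between the two zeros at the level of the geometries? There, counted from the complex of the two partners the barrier in electronic energy at B3LYP-D3(BJ)/def2-SVP in the gas phase is 3.0 kcal/mol higher than counted from the separated molecules. The depth of the complex is no sharp number here: in a double-zeta basis close partners borrow each other's basis functions, and that lowers both the complex and the transition state by a few kcal/mol against the separated molecules.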